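I start with what hangs on the ring. `O=[S@@:8]1[O:2][CH2:3][CH:6]=[CH:4][C@@H:7]1c1cccc(Cl)c1` is a ring of six atoms: S8, O2, C3, C6, C4 and C7. C7 carries the chlorophenyl group and a hydrogen, and it is bonded to S8. S8 carries a second oxygen outside the ring and is bonded to O2. O2 is bonded to the methylene carbon C3. C3 is bonded to C6. C6 and C4 share the ring's double bond. C4 is the neighbour of C7.

Now the whole step as drawn: `O=[S@@:8]1[O:2][CH2:3][CH:6]=[CH:4][C@@H:7]1c1cccc(Cl)c1>>O=[S:8]=[O:2].Clc1cccc(/[CH:7]=[CH:4]\[CH:6]=[CH2:3])c1`. C7-S8 breaks. C3-O2 breaks. C6-C3 rises to a double bond. C7-C4 rises to a double bond. C4-C6 drops to a single bond. O2-S8 rises to a double bond. What leaves is sulfur dioxide, `O=S=O`, and a diene with the aryl group on C7.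

All four paths break the same two bonds. The fork lies in their names. The exo Z-alkene path and the endo Z-alkene path end in `[CH2:3]=[CH:6]/[CH:4]=[CH:7]\c1cccc(Cl)c1`. The endo E-alkene path and the exo E-alkene path end in `[CH2:3]=[CH:6]/[CH:4]=[CH:7]/c1cccc(Cl)c1`. The four rings are drawn with different stereo at S8 and C7, but they amount to only two diastereomers. Where two paths are drawn from mirror images, the hand is arbitrary, and either enantiomer can take either path.

What would separate them? The aryl group was expected to be the main factor. The forecaster reasoned that the aryl ring on C7 would have to turn inward on the Z paths. It reasoned that the ring would push against the hydrogens on C3 there. The forecaster expected that both Z paths would lie above both E paths. The endo arrangement was thought to gain a stabilisation that the exo one would lack. The forecaster judged that this effect would be smaller than the inward penalty. The forecaster expected that the barriers would rise from the endo E-alkene path through the exo E-alkene path and the endo Z-alkene path to the exo Z-alkene path.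

Unless something else is named, an energy here is an electronic energy at ωB97M-V/def2-TZVP on geometries from B3LYP-D3(BJ)/def2-SVP in the gas phase, and a barrier is counted from the reactant at its lowest located minimum. The blind forecast that the barriers would rise in the order the endo E-alkene path, the exo E-alkene path, the endo Z-alkene path and the exo Z-alkene path holds: in rising order of the barrier in electronic energy above the reactant at its lowest located minimum at ωB97M-V/def2-TZVP//B3LYP-D3(BJ)/def2-SVP in the gas phase: the endo E-alkene path, 23.8 kcal/mol; the exo E-alkene path, 25.9 kcal/mol; the endo Z-alkene path, 28.8 kcal/mol; the exo Z-alkene path, 31.7 kcal/mol.

Now I walk each path to its saddle point. Bond orders are Wiberg bond orders in the IAO basis, at B3LYP-D3(BJ)/def2-SVP. The transition state is central in all four paths. On all four the reacting atoms form a ring of six atoms.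

I begin with the exo Z-alkene path. Its saddle point shows 2.56 Å for C7-S8 and 1.89 Å for C3-O2 at the transition state of the exo Z-alkene path. The two breaking bonds have made 59% of their change in bond order on average, with a synchronicity of 0.88 at the transition state of the exo Z-alkene path.

Next I take the endo E-alkene path. Its saddle point has 2.37 Å for C7-S8 and 1.89 Å for C3-O2 at the transition state of the endo E-alkene path. The two breaking bonds have made 56% of their change in bond order on average, with a synchronicity of 0.94 at the transition state of the endo E-alkene path.

I move on to the endo Z-alkene path. Here I read 2.39 Å for C7-S8 and 1.91 Å for C3-O2 at the transition state of the endo Z-alkene path. The two breaking bonds have made 57% of their change in bond order on average, with a synchronicity of 0.94 at the transition state of the endo Z-alkene path.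

That leaves the exo E-alkene path. I find 2.45 Å for C7-S8 and 1.87 Å for C3-O2 at the transition state of the exo E-alkene path. The two breaking bonds have made 54% of their change in bond order on average, with a synchronicity of 0.90 at the transition state of the exo E-alkene path.

Now I step back to the energies. Over the four paths the calculation spans a range of 7.9 kcal/mol between the lowest and the highest value of the barrier in electronic energy above the reactant at its lowest located minimum at ωB97M-V/def2-TZVP//B3LYP-D3(BJ)/def2-SVP in the gas phase in the series. I put the two E paths side by side. The barrier in electronic energy above the reactant at its lowest located minimum at ωB97M-V/def2-TZVP//B3LYP-D3(BJ)/def2-SVP in the gas phase of the endo E-alkene path lies 2.1 kcal/mol below that of the exo E-alkene path. For the electronic energies at ωB97M-V/def2-TZVP, the endo E-alkene path is favoured over the exo E-alkene path, of the paths computed.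

The levels tried differ on the winner. I check the geometry's own level next. There I find a barrier of 17.8 kcal/mol in electronic energy above the reactant at its lowest located minimum at B3LYP-D3(BJ)/def2-SVP in the gas phase on the exo E-alkene path. Beside it stands a barrier of 18.3 kcal/mol in electronic energy above the reactant at its lowest located minimum at B3LYP-D3(BJ)/def2-SVP in the gas phase on the endo E-alkene path.

I return to the saddle points and line up one distance. In rising order of the length of C7-S8 at the transition state: the endo E-alkene path, 2.37 Å, and the endo Z-alkene path, 2.39 Å, about the same; the exo E-alkene path, 2.45 Å; the exo Z-alkene path, 2.56 Å.

Does the C7-S8 distance go along with the barrier here?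

Among the four paths, in four of the five pairs that differ in both, the lower barrier in electronic energy above the reactant at its lowest located minimum at ωB97M-V/def2-TZVP//B3LYP-D3(BJ)/def2-SVP in the gas phase goes with the shorter C7-S8 distance at the transition state, in the other one with the longer; in one further pair the barrier differs though that distance does not.

Now the two sides of the reaction, as separate molecules. In rising order of the reaction energy in electronic energy between the separate, relaxed molecules of the two sides at ωB97M-V/def2-TZVP//B3LYP-D3(BJ)/def2-SVP in the gas phase: the endo E-alkene path, 6.2 kcal/mol, and the exo E-alkene path, 6.3 kcal/mol, about the same; the exo Z-alkene path, 8.5 kcal/mol, and the endo Z-alkene path, 8.6 kcal/mol, about the same.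

Does the reaction energy go along with the barrier here?

Among the four paths, in every pair that differs in both, the lower barrier in electronic energy above the reactant at its lowest located minimum at ωB97M-V/def2-TZVP//B3LYP-D3(BJ)/def2-SVP in the gas phase goes with the lower reaction energy between the separate, relaxed molecules of the two sides; in two further pairs the barrier differs though the reaction energy does not.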